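`FC(F)(F)[C:8](=[NH:3])[O:4][CH2:6]/[CH:7]=[CH:9]/c1ccco1`

N3-C9 has to be made and O4-C6 has to be broken in this reaction: `FC(F)(F)[C:8](=[NH:3])[O:4][CH2:6]/[CH:7]=[CH:9]/c1ccco1>>FC(F)(F)[C:8]([NH:3][C@@H:9](c1ccco1)[CH:7]=[CH2:6])=[O:4]`. The step drawn here, read from left to right, is a [3,3]-sigmatropic rearrangement of an allylic imidate to an amide (the Overman type).

What are you starting from? C8 is the imidate carbon: it carries a trifluoromethyl group, a double bond to N3 and a single bond to O4. N3 bears one hydrogen. O4 links C8 to the methylene carbon C6, and C6 is joined to C7, the inner carbon of the alkene. The double bond C7-C9 is drawn trans, with C6 on C7 and a furan ring of five atoms on C9, attached through the ring carbon next to the ring oxygen. C9 also bears one hydrogen.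

Which other bonds change? Four of them, in order alone: C8-O4 rises to a double bond, C6-C7 rises to a double bond, N3-C8 drops to a single bond and C7-C9 drops to a single bond. That makes six bonds in all, and they run around six atoms. What do those atoms do at the saddle point? There N3, C8, O4, C6, C7 and C9 form a ring of six reacting atoms, and its shape is a chair.

And what is new in the product? It is an amide: C8 now has a carbonyl oxygen, O4, and N3 joins C8 to C9. C9 is a stereocentre as drawn, bearing N3, the furan ring, a hydrogen and a vinyl group that ends in the methylene carbon C6. The furan ring and the trifluoromethyl group stay as drawn on both sides.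

On geometries from B3LYP-D3(BJ)/def2-SVP throughout: electronic energies in the gas phase, with barriers from the reactant at its lowest located minimum. The barrier of this step: 31.6 kcal/mol at B3LYP-D3(BJ)/def2-SVP; 29.3 kcal/mol at B3LYP-D3(BJ)/def2-TZVP; the move, -2.3 kcal/mol. That move has a median of -1.3 kcal/mol in its class (85 steps computed alike) and runs from -2.3 kcal/mol to -0.1 kcal/mol in eight of ten: this step lies at the lower edge of that span. What to allow for on a next step of this class computed alike: 1.2 kcal/mol around the barrier at B3LYP-D3(BJ)/def2-SVP with the class's median added, as in eight of ten or more of these steps. For this step the sum is 30.3 kcal/mol and the barrier at B3LYP-D3(BJ)/def2-TZVP 29.3 kcal/mol: 1.0 kcal/mol apart, within the allowance. B3LYP-D3(BJ)/def2-TZVP puts this step's barrier too low: on the same geometries ωB97M-V/def2-TZVP gives 37.3 kcal/mol.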